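`CO[Si:9]C.C1CCC([SiH3:5])C1`

Start with the drawing. Si9 carries a methoxy group and a methyl group and nothing else, while Si5 carries a cyclopentyl ring, two hydrogens that stay where they are, and H5, the hydrogen that moves. The reaction as drawn is `CO[Si:9]C.C1CCC([SiH3:5])C1>>CO[Si@H:9](C)[SiH2:5]C1CCCC1`. The step drawn here, read from left to right, is an insertion of a silylene into the Si-H bond of a hydrosilane. The Si9-Si5 bond forms, the Si9-H5 bond forms, and the Si5-H5 bond breaks.

When I want to know what that costs, which barrier am I reading? How far does the number move when the kind of energy changes, and how far when the method changes on the same geometries? And where does the step end up?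

Unless something else is named, barriers are counted from the complex of the two partners and given in electronic energy, in the gas phase, at ωB97M-V/def2-TZVP//B3LYP-D3(BJ)/def2-SVP. On that footing, the calculation places the step at a 10.5 kcal/mol barrier above the complex of the two partners, in electronic energy at ωB97M-V/def2-TZVP//B3LYP-D3(BJ)/def2-SVP in the gas phase.

Now go through the kinds of energy, one at a time. Zero-point energy is the first correction, and it brings us to a 10.4 kcal/mol barrier above the complex of the two partners, in electronic energy with zero-point energy at ωB97M-V/def2-TZVP//B3LYP-D3(BJ)/def2-SVP in the gas phase. Next in line comes a 9.2 kcal/mol barrier above the complex of the two partners, in enthalpy at ωB97M-V/def2-TZVP//B3LYP-D3(BJ)/def2-SVP in the gas phase. Treating every vibration as harmonic, the step then shows a 13.3 kcal/mol barrier above the complex of the two partners, in free energy (harmonic, 1 atm) at ωB97M-V/def2-TZVP//B3LYP-D3(BJ)/def2-SVP in the gas phase.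

The soft vibrations can also be handled another way. The treatment of low modes after Grimme gives each vibration an entropy between that of a harmonic oscillator and that of a free rotor, closer to the rotor the softer the vibration, while zero-point energy and enthalpy stay harmonic. With that treatment the step has a 12.1 kcal/mol barrier above the complex of the two partners, in free energy (low modes after Grimme, 1 atm) at ωB97M-V/def2-TZVP//B3LYP-D3(BJ)/def2-SVP in the gas phase.

The standard state is the last thing to change here. The harmonic treatment then gives a 13.3 kcal/mol barrier above the complex of the two partners, in free energy (harmonic, 1 M) at ωB97M-V/def2-TZVP//B3LYP-D3(BJ)/def2-SVP in the gas phase. The Grimme treatment gives a 12.1 kcal/mol barrier above the complex of the two partners, in free energy (low modes after Grimme, 1 M) at ωB97M-V/def2-TZVP//B3LYP-D3(BJ)/def2-SVP in the gas phase.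

Now keep the geometries and change the method. On the geometries optimised at B3LYP-D3(BJ)/def2-SVP, the saddle point's and those of the minima on both sides, the barrier in electronic energy above the complex of the two partners in the gas phase comes to 11.9 kcal/mol at B3LYP-D3(BJ)/def2-SVP, 9.7 kcal/mol at M06-2X/def2-TZVP, 6.0 kcal/mol at PBE0-D3(BJ)/def2-SVP, 9.4 kcal/mol at ωB97X-D/def2-TZVP and 10.5 kcal/mol at ωB97M-V/def2-TZVP. Take the method used for the geometries as the reference, and compare the others with it one by one. In electronic energy in the gas phase, the change from B3LYP-D3(BJ)/def2-SVP to M06-2X/def2-TZVP//B3LYP-D3(BJ)/def2-SVP lowers the barrier, counted from the complex of the two partners, by 2.2 kcal/mol. The next comparison runs the same way: in electronic energy in the gas phase, the change from B3LYP-D3(BJ)/def2-SVP to PBE0-D3(BJ)/def2-SVP//B3LYP-D3(BJ)/def2-SVP lowers the barrier, counted from the complex of the two partners, by 5.9 kcal/mol. The third one completes the set: in electronic energy in the gas phase, the change from B3LYP-D3(BJ)/def2-SVP to ωB97X-D/def2-TZVP//B3LYP-D3(BJ)/def2-SVP lowers the barrier, counted from the complex of the two partners, by 2.5 kcal/mol.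

That leaves the far end of the step, the finished silicon-silicon compound. The step shows a reaction energy that comes to -36.4 kcal/mol between the minima at the two ends of the path, in electronic energy at B3LYP-D3(BJ)/def2-SVP in the gas phase. The path ends with a reaction energy that comes to -35.5 kcal/mol between the minima at the two ends of the path, in electronic energy at ωB97M-V/def2-TZVP//B3LYP-D3(BJ)/def2-SVP in the gas phase.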